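`C[C:5](=[CH2:6])[NH2:2].C/[N:7]=[CH:3]/N`

C3-C6 and N7-H2 have to be made and N2-H2 has to be broken in `C[C:5](=[CH2:6])[NH2:2].C/[N:7]=[CH:3]/N>>[H]/[N:2]=[C:5](\C)[CH2:6][CH:3](N)[NH:7]C`. What changes in this step is this: a carbon-carbon bond forms, a hydrogen-nitrogen bond forms, a hydrogen-nitrogen bond breaks, a carbon-nitrogen single bond becomes a double bond, a carbon-carbon double bond becomes a single bond and a carbon-nitrogen double bond becomes a single bond; the class of this step holds steps that start from two molecules, taken from a public data set and computed anew, that share one pattern of such changes with it. The sorting looks at the changing bonds and at which of them share an atom, at nothing beyond in the molecules; the members hold up to 10 non-hydrogen atoms.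

One molecule is `[CH2:6]=[C:5](C)[NH2:2]`, a propene with an amino group on its middle carbon: C5 carries a methyl group and N2 and is double-bonded to the methylene end C6, and N2 carries two hydrogens, one of them H2. The other molecule is `C/[N:7]=[CH:3]/N`, a formamidine: C3 carries one hydrogen and an amino group and is double-bonded to N7, and N7 carries a methyl group. The methylene carbon C6 bonds to C3, and H2 passes from N2 to N7. In the same step C5-C6 drops to a single bond, C5-N2 rises to a double bond and C3-N7 drops to a single bond. At the saddle point the reacting atoms form a ring of six atoms. New in the product is the methylene link from C5 to C3: C5 is now an imine carbon, N2 has one hydrogen left, C3 carries C6 in place of its double bond, and N7 carries the former H2 beside its methyl group.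

Barriers from the separated molecules, in electronic energy, in the gas phase, on geometries optimised at B3LYP-D3(BJ)/def2-SVP. This step's barrier is 25.1 kcal/mol at B3LYP/def2-SVP and 17.0 kcal/mol at B3LYP-D3(BJ)/def2-SVP: it moves by -8.1 kcal/mol. Eight of ten of the 34 steps of its class computed alike show a move between -7.8 kcal/mol and -5.3 kcal/mol, with a median of -7.0 kcal/mol: this step lies under the lower end of that span. For a next step of this class computed alike, add the class's median to its barrier at B3LYP/def2-SVP and allow 1.7 kcal/mol either way for the barrier at B3LYP-D3(BJ)/def2-SVP: of the steps counted, eight of ten or more bear that out. 8.1 kcal/mol is this step's miss with nothing added, 1.1 kcal/mol its miss with the median added (25.1 kcal/mol gives 18.1 kcal/mol, against 17.0 kcal/mol at B3LYP-D3(BJ)/def2-SVP); the second is within the allowance; that allowance is the span's longer side from the median: a step can lie beyond the end nearer the median and within the allowance. This step belongs to the 34 steps counted.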